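Start at the reactant end of the path, with the two partners as drawn and every bond as it stands on the left: `C/[N+:3]([CH2-:8])=[CH:1]\[C:4](C)=O.C[C:9]#[C:5]c1ccoc1>>C[N:3]1[CH2:8][C:5](c2ccoc2)=[C:9](C)[C@H:1]1[C:4](C)=O`. The step drawn here, read from left to right, is a 1,3-dipolar cycloaddition of an azomethine ylide to an alkyne.

Take the left side atom by atom, as you would with any scheme on the bench. In one partner the working atoms are C8, N3 and C1. N3 carries a methyl group and a formal positive charge. It is joined to C8, a methylene end with a formal negative charge, and it has a double bond to C1. C1 bears one hydrogen and an acetyl group, whose carbonyl carbon is C4. The other partner is an alkyne: C9 carries a methyl group, C5 carries a furan ring, and a triple bond joins the two.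

The right side holds a new five-membered ring with one nitrogen in it, and no formal charge remains. Going round that ring, the atoms run N3, C8, C5, C9, C1 and back to N3. Three of them come from one partner and two from the other. Two bonds form, C1-C9 and C8-C5. The drawing fixes which end meets which: the methylene end C8 goes to C5, the carbon with the furan ring, and C1 goes to C9, the carbon with the methyl group. C9-C5 is drawn triple on the left and double on the right, and N3-C1 goes from double to single. The furan ring and the acetyl group are drawn unchanged on both sides, and C1 is drawn as a stereocentre in the product.

Now to the calculation. The setting, unless another is named: electronic energy, B3LYP-D3(BJ)/def2-SVP, the gas phase, with a barrier measured from the complex of the two partners. Charges are IAO charges and bond orders are Wiberg bond orders in the IAO basis.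

How high does the path climb? The climb comes out as a 14.4 kcal/mol barrier at B3LYP-D3(BJ)/def2-SVP in the gas phase, in electronic energy, above the complex of the two partners. Beside it stands a 15.1 kcal/mol barrier at ωB97M-V/def2-TZVP//B3LYP-D3(BJ)/def2-SVP in the gas phase, in electronic energy, above the complex of the two partners.

Where on the path does the transition state lie? 35% of the stretch of the path in which the bonds change lies before the transition state. The atoms to look at are C1 and C9, and C8 and C5. At 35% of the stretch of the path in which the bonds change, the electronic energy at B3LYP-D3(BJ)/def2-SVP in the gas phase is 14.4 kcal/mol above the complex of the two partners, with C1-C9 at 2.45 Å (bond order 0.23), C8-C5 at 2.28 Å (0.28).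

How far have the bond changes come at the transition state? Judged by how far the bond changes have come at the transition state, 26% on average (under 40% early, over 60% late), the transition state is early; the per cent of the stretch says where it lies on the way, which is another measure. Along the path the bonds change in one stage.

The same four atoms come up again at the next point of the path. At 76% of the stretch of the path in which the bonds change, the electronic energy at B3LYP-D3(BJ)/def2-SVP in the gas phase is 14.3 kcal/mol below the complex of the two partners, with C1-C9 at 1.96 Å (bond order 0.73), C8-C5 at 1.67 Å (0.88). The point at 76% of that stretch is not the path's end: its energy stands 41.1 kcal/mol above the minimum at the product end of the path. For this step the calculation gives a -55.4 kcal/mol reaction energy at B3LYP-D3(BJ)/def2-SVP in the gas phase, in electronic energy, between the minima at the two ends of the path.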